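`C[C:8]1=[C:7](OC(F)(F)F)[C@H:3]2CC[C@@H:4]1[C:5]2=[O:6]`

C3-C5 and C4-C5, the two bonds to C5, are the ones to look at in the reaction `C[C:8]1=[C:7](OC(F)(F)F)[C@H:3]2CC[C@@H:4]1[C:5]2=[O:6]>>C[C:8]1=[CH:4]CC[CH:3]=[C:7]1OC(F)(F)F.[C-:5]#[O+:6]`. As drawn, from left to right, this step is a cheletropic loss of carbon monoxide from a cyclic ketone to a diene. The reactant `C[C:8]1=[C:7](OC(F)(F)F)[C@H:3]2CC[C@@H:4]1[C:5]2=[O:6]` is a bicyclic ketone: a six-membered ring of C3, C7, C8, C4 and two methylene carbons, with the carbonyl carbon C5 bridging C3 and C4. C3 and C4 each carry one hydrogen and are each bonded to one methylene carbon of the ring. C7 bears the trifluoromethoxy group through its oxygen, C8 bears a methyl group, and a double bond joins C7 and C8. C3-C5 and C4-C5 break, and C5 and O6 leave as carbon monoxide, `[C-:5]#[O+:6]`, in which C5-O6 rises to a triple bond. No bond forms between atoms that are unconnected in the reactant. In the ring, C3-C7 and C8-C4 each rise to a double bond, and C7-C8 drops to a single bond. The organic product `C[C:8]1=[CH:4]CC[CH:3]=[C:7]1OC(F)(F)F` is a cyclohexadiene with the trifluoromethoxy group and the methyl group on the two inner diene carbons, C7 and C8. A solvent model enters by single points alone, on the geometries optimised in the gas phase; every barrier is taken from the reactant at its lowest located minimum; one level serves throughout, B3LYP-D3(BJ)/def2-SVP, and the energies are electronic. This step's barrier stands at 34.4 kcal/mol in the gas phase and at 35.2 kcal/mol in a conductor-like polarizable continuum model of toluene, and the shift is +0.8 kcal/mol. Taking the 453 counted steps of the class together, the shift of the barrier has +1.1 kcal/mol as its median and +0.6 kcal/mol to +1.4 kcal/mol as the span of eight in ten; this step is one of the counted; it lies within that span. As for a further step of this class, the estimate of the barrier in the conductor-like model of toluene is the value in the gas phase plus 1.1 kcal/mol; that estimate has a margin of 0.5 kcal/mol, the farthest that the span runs from its median; the margin takes up the spread of the shift: how near a continuum model comes to a real solvent is another matter. On the present step 34.4 kcal/mol plus 1.1 kcal/mol comes out at 35.5 kcal/mol; the barrier computed in the conductor-like model of toluene is 35.2 kcal/mol, a distance of 0.3 kcal/mol, inside the margin; without the 1.1 kcal/mol of the rule the gap is 0.8 kcal/mol.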